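`CCOC(=O)[N-:2]/[N+:5](C)=[N:9]/C.[CH:8]#[CH:1]>>CCOC(=O)[N:2]1[N:5](C)[N:9](C)[CH:8]=[CH:1]1`

`C/[N:9]=[N+:5](\C)[N-:2]c1ccc(F)cc1.[CH:8]#[CH:1]>>C[N:9]1[N:5](C)[N:2](c2ccc(F)cc2)[CH:1]=[CH:8]1`

The two reactions shown share their class: either one, taken from left to right as drawn, is a 1,3-dipolar cycloaddition of an azimine to an alkyne.

The ethoxycarbonyl member and the 4-fluorophenyl member share the alkyne, ethyne, with its atoms C8 and C1, and the azimine chain N2, N5, N9, in which N5 and N9 each carry a methyl group. On the left-hand side of each reaction stand two separate molecules: the alkyne and the open-chain azimine, with a formal negative charge on N2 and a formal positive charge on N5. On the right-hand side stands one molecule, a five-membered ring of N2, N5, N9, C8 and C1 with no formal charges. The right-hand side has two bonds that the left-hand side lacks: N9-C8 and N2-C1. No pair of bonded atoms is parted. N9-N5 drops to a single bond, and C8-C1, a triple bond on the left, stands as a double bond on the right. The one group that is changed sits directly on N2 on both sides, and N2 is an atom that acquires a new bond. In the ethoxycarbonyl member, N2 is bonded to the carbonyl carbon of the ethoxycarbonyl group. In the 4-fluorophenyl member, it is bonded to a ring carbon of the 4-fluorophenyl group, with the fluorine at the para position of that ring.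

For both members the reaction energy is taken between the separate, relaxed molecules of the two sides, right-hand side less left-hand side; neither kind of energy has structures of its own: structures and harmonic frequencies are those of B3LYP-D3(BJ)/def2-SVP; the reaction energies compared come from the single level B3LYP-D3(BJ)/def2-SVP, for the gas phase; lower means more negative or less positive, and a lower member is named only where the two differ by more than 1.0 kcal/mol; zero-point correction means adding, for each molecule, the energy that its harmonic vibrations keep at absolute zero.

The ethoxycarbonyl member's reaction energy in electronic energy amounts to -66.5 kcal/mol, the 4-fluorophenyl member's to -56.1 kcal/mol: a difference of 10.4 kcal/mol, and the ethoxycarbonyl member lies lower.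

The ethoxycarbonyl member has a reaction energy of -61.9 kcal/mol in the zero-point-corrected energy, the 4-fluorophenyl member one of -51.6 kcal/mol: the ethoxycarbonyl member is lower in reaction energy by 10.3 kcal/mol.

On paper, the 4-fluorophenyl member's reaction forwards and the ethoxycarbonyl member's backwards add up to an exchange, whose energy is the 4-fluorophenyl member's reaction energy less the ethoxycarbonyl member's.

As the kind of energy changes, the ethoxycarbonyl member's reaction energy shifts by +4.6 kcal/mol, the 4-fluorophenyl member's by +4.5 kcal/mol; the difference between the two changes by 0.1 kcal/mol, from +10.4 kcal/mol to +10.3 kcal/mol.

For 570 pairs from 377 reactions of the class, a pair's difference changes by a median of 0.2 kcal/mol, against 4.0 kcal/mol for a reaction energy alone, both as sizes; in eight pairs out of ten the change is 0.4 kcal/mol or less; a lower member can be named in electronic energy in 447 pairs: in the zero-point-corrected energy the same member is lower in 431, the other in none, and the call is too close in 16; this pair was itself counted.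

Looking ahead to the next pair of this class, estimate the difference in the zero-point-corrected energy by the one in electronic energy; eight times out of ten the two lie within 0.4 kcal/mol; the lower member stays the lower in 431 of 447 pairs that can be ranked; single reaction energies are shifted at least twice as much, 4.0 kcal/mol against 0.2 kcal/mol in the median; what is measured is the change of the kind of energy, not the error of the harmonic treatment.

Carried over unchanged, this pair's difference would be off by 0.1 kcal/mol, within the 0.4 kcal/mol allowed; in electronic energy as in the zero-point-corrected energy, the lower reaction energy belongs to the ethoxycarbonyl member.

How often such an estimate holds was counted on some computed cases of the class; for further cases it may hold less often.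

With the geometries unchanged, a better level, ωB97M-V/def2-TZVP, gives electronic reaction energies of -64.3 kcal/mol for the ethoxycarbonyl member and -56.9 kcal/mol for the 4-fluorophenyl member.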